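Which atoms of these two molecules become bonded, and what does each reacting atom carry? Begin with the groups in the drawing: `CC/[CH:8]=[N+:4](/C)[CH2-:3].Cl[C:9]#[CH:7]>>CC[C@@H:8]1[N:4](C)[CH2:3][CH:7]=[C:9]1Cl`. As drawn, from left to right, this step is a 1,3-dipolar cycloaddition of an azomethine ylide to an alkyne. The ylide on the left has three reacting atoms in a row. C8 carries an ethyl group and one hydrogen and is double-bonded to N4; N4 carries a methyl group and the formal positive charge; C3 is a methylene end with the formal negative charge. The alkyne has two reacting atoms: C9 carries chlorine, C7 carries one hydrogen, and a triple bond links them. On the product side, C8-C9 is a new bond and C3-C7 is a new bond. C8-N4 drops to a single bond, and C9-C7 drops to a double bond. The product is a neutral five-membered ring of C8, N4, C3, C7 and C9, with chlorine still on C9, and C8 is drawn as a stereocentre carrying the ethyl group. Reaction energies are differences between the separate, relaxed molecules of the two sides; the geometries come from B3LYP-D3(BJ)/def2-SVP and stay the same at both levels; all energies are electronic energies in the gas phase. At M06-2X/def2-TZVP this step's reaction energy is -89.6 kcal/mol; at ωB97M-V/def2-TZVP it is -94.9 kcal/mol; that is a shift of -5.3 kcal/mol. Over 482 counted steps of this class, the same change of level shifts the reaction energy by -5.5 kcal/mol in the median, by -6.7 kcal/mol to -4.3 kcal/mol in eight of ten; this step, one of those counted, lies inside that span. On a further step of the class, the class's rule gives that step's reaction energy at ωB97M-V/def2-TZVP as the one at M06-2X/def2-TZVP less 5.5 kcal/mol, give or take 1.2 kcal/mol, that span's farthest reach from its median; it is the shift's spread that the margin measures: how near either level comes to the true value is another matter. For this step the rule yields -89.6 kcal/mol less 5.5 kcal/mol, that is -95.1 kcal/mol; the calculation at ωB97M-V/def2-TZVP has -94.9 kcal/mol, a gap of 0.2 kcal/mol, inside the margin.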